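The reactant is an amide, `C[N:5]([SiH3:3])[C:7](=[O:8])C(C)(C)C`. Its nitrogen N5 bears a methyl group and a silyl group, whose silicon is Si3, and is joined to the carbonyl carbon C7; C7 carries a tert-butyl group and the carbonyl oxygen O8. Between Si3 and O8 lie two atoms, N5 and C7. The labelled reaction is `CC(C)(C)[C:7]([N:5](C)[SiH3:3])=[O:8]>>CC(C)(C)/[C:7](=[N:5]\C)[O:8][SiH3:3]`. As drawn, from left to right, this step is a 1,3-shift of a silyl group from nitrogen to oxygen. The Si3-N5 bond breaks and the Si3-O8 bond forms in the same step. In the product `C/[N:5]=[C:7](/[O:8][SiH3:3])C(C)(C)C`, a silyl imidate, O8 is joined by single bonds to C7 and Si3, while N5 bears the methyl group and is joined to C7 by a double bond. Both barriers are electronic energies in the gas phase, counted from the reactant at its lowest located minimum, on geometries from B3LYP-D3(BJ)/def2-SVP. -0.8 kcal/mol: by so much this step's barrier moves from B3LYP-D3(BJ)/def2-SVP, 11.0 kcal/mol, to B3LYP-D3(BJ)/def2-TZVP, 10.2 kcal/mol. The 185 steps of its class computed alike show -0.5 kcal/mol in the median for that change, eight of ten between -0.9 kcal/mol and -0.2 kcal/mol: this step lies inside that span. Take the barrier at B3LYP-D3(BJ)/def2-SVP of a next step computed alike and add the median of its class; the barrier at B3LYP-D3(BJ)/def2-TZVP should lie within 0.4 kcal/mol of that: the sum lay that near in eight of ten or more of the steps counted. With nothing added this step's barriers at B3LYP-D3(BJ)/def2-SVP and at B3LYP-D3(BJ)/def2-TZVP lie 0.8 kcal/mol apart; the sum with the median, 10.5 kcal/mol, is 0.3 kcal/mol off, within the allowance. The 185 steps counted include this step.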